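Read as drawn, the first reactant `C/[N+:8]([CH2-:1])=[CH:4]\C#N` has a central N8 with a formal positive charge and a methyl group, flanked by the methylene carbon C1, which carries the formal negative charge, and by C4, which bears a cyano group. The second reactant `C/[CH:7]=[CH:3]/C#N` is an alkene in which C7 carries a methyl group and C3 a cyano group. In the product `C[N:8]1[CH2:1][C@@H:3](C#N)[C@H:7](C)[C@H:4]1C#N` these five atoms make up a saturated five-membered ring. Two new bonds are needed for this: C4-C7 forms and C1-C3 forms, while C7-C3 drops to a single bond. Each new bond thus joins one terminus of the first reactant to one alkene carbon, and the cyano-bearing C4 meets the methyl-bearing C7. The transition state located for this step has the endo shape.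

How high does this saddle point lie, and from which starting point is that height counted? A convention has to be fixed beforehand: unless something else is named, an energy here is an electronic energy at ωB97M-V/def2-TZVP on geometries from B3LYP-D3(BJ)/def2-SVP in the gas phase, and a barrier is counted from the separated molecules. With that zero, the calculation finds a barrier of -2.3 kcal/mol in electronic energy above the separated molecules at ωB97M-V/def2-TZVP//B3LYP-D3(BJ)/def2-SVP in the gas phase. Which other starting point does the path of two partners offer for the same climb? The second count yields a barrier of 5.1 kcal/mol in electronic energy above the complex of the two partners at ωB97M-V/def2-TZVP//B3LYP-D3(BJ)/def2-SVP in the gas phase. How far apart do the two zeros lie? Here counted from the complex of the two partners the barrier in electronic energy at B3LYP-D3(BJ)/def2-SVP in the gas phase is 9.0 kcal/mol higher than counted from the separated molecules. One caution: in a basis of this size each partner borrows the other's basis functions once the two are close, which lowers the complex and the transition state by a few kcal/mol against the separated molecules (basis-set superposition).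

What do other levels of theory give for the same geometries? The comparison can be set out in one line: keeping the structures of the saddle point and of the minima on both sides as B3LYP-D3(BJ)/def2-SVP gave them, the barrier in electronic energy above the separated molecules in the gas phase is -4.8 kcal/mol at B3LYP-D3(BJ)/def2-SVP, -2.0 kcal/mol at M06-2X/def2-TZVP, -6.2 kcal/mol at PBE0-D3(BJ)/def2-SVP, -3.6 kcal/mol at ωB97X-D/def2-SVP and -2.3 kcal/mol at ωB97M-V/def2-TZVP. How does each of these entries read as a shift? For one functional, set against B3LYP-D3(BJ)/def2-SVP, M06-2X/def2-TZVP//B3LYP-D3(BJ)/def2-SVP raises the barrier, counted from the separated molecules, by 2.8 kcal/mol, both in electronic energy in the gas phase. For another, set against B3LYP-D3(BJ)/def2-SVP, PBE0-D3(BJ)/def2-SVP//B3LYP-D3(BJ)/def2-SVP lowers the barrier, counted from the separated molecules, by 1.4 kcal/mol, both in electronic energy in the gas phase. Finally, set against B3LYP-D3(BJ)/def2-SVP, ωB97X-D/def2-SVP//B3LYP-D3(BJ)/def2-SVP raises the barrier, counted from the separated molecules, by 1.2 kcal/mol, both in electronic energy in the gas phase.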